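`CCOC(=O)[C:3]#[N+:6][O-:5].CCO[C:1]#[CH:4]`

The case turns on a ring of five reacting atoms, C3, N6, O5, C4 and C1, brought together in the step `CCOC(=O)[C:3]#[N+:6][O-:5].CCO[C:1]#[CH:4]>>CCOC(=O)[c:3]1[n:6][o:5][cH:4][c:1]1OCC`. The step drawn here, read from left to right, is a 1,3-dipolar cycloaddition of a nitrile oxide to an alkyne.

The structures come next. In the left-hand partner, C3 carries the ester group and is joined by a triple bond to N6, which bears a formal positive charge. N6 is bonded in turn to O5, which bears a formal negative charge. In the right-hand partner, C1 carries the ethoxy group and is joined by a triple bond to C4, the terminal carbon with its hydrogen. The drawing pairs the ends of the two molecules: C3-C1 forms between the carbon bearing the ester group and the carbon bearing the ethoxy group, and O5-C4 forms between the oxygen and the terminal carbon. Two bonds form in all. The product as drawn is a neutral five-membered ring, with the ester group on C3, the ethoxy group on C1 and the hydrogen still on C4.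

The drawing leaves the energies open, and the place of the transition state as well. The discussion therefore follows the path from the reactant end to the product end. Unless the sentence names something else, read every energy as electronic energy at B3LYP-D3(BJ)/def2-SVP in the gas phase and every barrier as measured from the complex of the two partners. The bond orders are of Wiberg's kind, in the IAO basis and the charges are IAO charges. Along the path the bonds change in one stage.

How high is the summit of this path? The calculation gives an 18.7 kcal/mol barrier at B3LYP-D3(BJ)/def2-SVP in the gas phase, in electronic energy, above the complex of the two partners. Beside it stands a 21.1 kcal/mol barrier at ωB97M-V/def2-TZVP//B3LYP-D3(BJ)/def2-SVP in the gas phase, in electronic energy, above the complex of the two partners.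

Where on the path does the summit lie? The transition state is reached at 24% of the stretch of the path in which the bonds change.

How far have the bond changes come at that saddle point? Judged by how far the bond changes have come at the transition state, 20% on average (under 40% early, over 60% late), the transition state is early; the per cent of the stretch says where it lies on the way, which is another measure.

The atoms to look at along the path are C3 with C1 and O5 with C4. 25% into the stretch of the path in which the bonds change, the electronic energy at B3LYP-D3(BJ)/def2-SVP in the gas phase stands at 18.6 kcal/mol above the complex of the two partners; C3-C1 is 2.21 Å long (bond order 0.28), O5-C4 is 2.35 Å long (0.21).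

What do these same pairs of atoms show near the close of the stretch? 99% into that stretch the energy stands at -64.2 kcal/mol; C3-C1 is 1.50 Å long (bond order 1.12), O5-C4 is 1.45 Å long (1.04). At 99% of that stretch the path is not yet at its end: the energy there lies 11.9 kcal/mol above the minimum at the product end of the path. The step as a whole comes to a -76.1 kcal/mol reaction energy at B3LYP-D3(BJ)/def2-SVP in the gas phase, in electronic energy, between the minima at the two ends of the path.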